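In `O=[c:1]1[o:4][n:2][c:3](-[c:6]2ccc(-c3c(F)c(F)c(F)c(F)c3F)o2)[o:7]1>>O=[C:1]=[O:4].Fc1c(F)c(F)c(-c2cc[c:6]([N:2]=[C:3]=[O:7])o2)c(F)c1F`, C6-N2 is the one bond that forms, while C6-C3, N2-O4 and C1-O7 break. C3-O7 rises to a double bond, and O4-C1 rises to a double bond as well. The five-membered ring of the reactant, built from C1, O4, N2, C3 and O7, is lost. C1 leaves with O4 and its exocyclic oxygen as carbon dioxide, and C6, which carried C3 in the reactant, is bonded to N2 in the isocyanate. No bond to the pentafluorophenyl group stands among these changes. As drawn, from left to right, this step is a loss of carbon dioxide from a dioxazolone to an isocyanate (the Lossen type).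

The drawing gives the atoms and their connections, and it gives no energies. How high is the barrier to this change? How far does that number differ from one level to the next? The saddle point and the minima on both sides were optimised at B3LYP-D3(BJ)/def2-SVP in gas phase, and M06-2X/def2-TZVP and PBE0-D3(BJ)/def2-TZVP enter as single points on those structures. Unless the sentence names something else, read every energy as electronic energy at B3LYP-D3(BJ)/def2-SVP in the gas phase and every barrier as measured from the reactant at its lowest located minimum.

The calculation gives the step a barrier of 40.1 kcal/mol at B3LYP-D3(BJ)/def2-SVP in the gas phase, in electronic energy, above the reactant at its lowest located minimum. Next comes a barrier of 48.3 kcal/mol at M06-2X/def2-TZVP//B3LYP-D3(BJ)/def2-SVP in the gas phase, in electronic energy, above the reactant at its lowest located minimum. The remaining level returns a barrier of 44.6 kcal/mol at PBE0-D3(BJ)/def2-TZVP//B3LYP-D3(BJ)/def2-SVP in the gas phase, in electronic energy, above the reactant at its lowest located minimum.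

What separates the two sides of the step in energy? The drawn reaction carries a -44.3 kcal/mol reaction energy at B3LYP-D3(BJ)/def2-SVP in the gas phase, in electronic energy, between the separate, relaxed molecules of the two sides. Single points on the minima supply a -42.9 kcal/mol reaction energy at M06-2X/def2-TZVP//B3LYP-D3(BJ)/def2-SVP in the gas phase, in electronic energy, between the separate, relaxed molecules of the two sides. The third value is a -39.7 kcal/mol reaction energy at PBE0-D3(BJ)/def2-TZVP//B3LYP-D3(BJ)/def2-SVP in the gas phase, in electronic energy, between the separate, relaxed molecules of the two sides.

How far does each single-point barrier stand from the barrier at the level of the optimisation? With B3LYP-D3(BJ)/def2-SVP as the reference, M06-2X/def2-TZVP//B3LYP-D3(BJ)/def2-SVP gives a barrier, counted from the reactant at its lowest located minimum, that is 8.2 kcal/mol higher, in electronic energy in the gas phase. The same question remains for the other single-point level. With B3LYP-D3(BJ)/def2-SVP as the reference, PBE0-D3(BJ)/def2-TZVP//B3LYP-D3(BJ)/def2-SVP gives a barrier, counted from the reactant at its lowest located minimum, that is 4.5 kcal/mol higher, in electronic energy in the gas phase.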